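`COC(=O)C[C:3](=O)[O:9]/[CH:7]=[N:5]/C`

How far does the barrier of this step depend on the kind of calculation, and what should I allow for on the next step of its class?

Start with the structures as drawn, where a methyl group stands on N5 and one hydrogen on C7: `COC(=O)C[C:3](=O)[O:9]/[CH:7]=[N:5]/C>>COC(=O)C[C:3](=O)[N:5](C)[CH:7]=[O:9]`. The step drawn here, read from left to right, is a Mumm rearrangement.

Let us go along the reactant one reacting atom at a time. C3 is a carbonyl carbon: it carries a double bond to its own oxygen, a single bond to a methylene group, and a single bond to O9. That methylene group joins C3 to the carbonyl carbon of a methyl ester group, which is drawn the same on both sides of the reaction. O9 is the bridge of the molecule, with single bonds to C3 and to C7. C7 bears its hydrogen and a double bond to N5, and N5 bears its methyl group. The reacting atoms therefore make up an open chain, C3, O9, C7, N5, and the two ends of that chain, C3 and N5, are unbonded in the reactant. One molecule goes in and one comes out, with the same atoms.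

Now the changes between those labelled atoms. The N5-C3 bond forms, joining the two ends of the chain. The O9-C3 bond breaks. In the same step, C7-O9 rises to a double bond and C7-N5 drops to a single bond. The product is an amide at C3 whose nitrogen, N5, also bears the methyl group and a formyl group, made up of C7 with its hydrogen and O9.

Counted from the reactant at its lowest located minimum: electronic energies, gas phase, geometries from B3LYP-D3(BJ)/def2-SVP throughout. +0.7 kcal/mol: by so much this step's barrier moves from B3LYP-D3(BJ)/def2-SVP, 21.8 kcal/mol, to B3LYP-D3(BJ)/def2-TZVP, 22.5 kcal/mol. Its class, 110 steps computed alike, has a median of -0.1 kcal/mol for that change, with eight of ten from -0.6 kcal/mol to +0.5 kcal/mol: this step lies over the upper end of that span. The class's median move, -0.1 kcal/mol, is small: what counts on a next step of this class computed alike is the allowance: the barrier at B3LYP-D3(BJ)/def2-SVP with the median added came within 0.6 kcal/mol of the barrier at B3LYP-D3(BJ)/def2-TZVP in eight of ten or more of these steps. On this step itself 21.8 kcal/mol with the median added gives 21.7 kcal/mol, 0.8 kcal/mol from the 22.5 kcal/mol at B3LYP-D3(BJ)/def2-TZVP: outside that allowance; taken as it is, the barrier at B3LYP-D3(BJ)/def2-SVP misses that at B3LYP-D3(BJ)/def2-TZVP by 0.7 kcal/mol; this step is one of the 110 steps counted.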